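The dipole `O=C1CC[N+:1](=[CH2:9])[N-:6]1` is built on a five-membered ring. In it, N1 carries a positive formal charge and a double bond to the methylene carbon C9, while N6, bonded to the ring carbonyl, carries a negative formal charge. Two alkenes meet it, `COC(OC)[CH:8]=[CH2:3]` and `CC(C)O[CH:8]=[CH2:3]`. Both have an unsubstituted end, C3, and a substituted end, C8.

For the dimethoxymethyl member the reaction is drawn as `O=C1CC[N+:1](=[CH2:9])[N-:6]1.COC(OC)[CH:8]=[CH2:3]>>COC(OC)[C@@H:8]1[N:6]2C(=O)CC[N:1]2[CH2:9][CH2:3]1`. Two bonds form, C9-C3 and N6-C8, and the isopropoxy member forms the same two. The one change sits on C8, an atom that gains a bond: the dimethoxymethyl group joins it through a carbon bearing two methoxy groups, the isopropoxy group through an oxygen.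

What should that change do to the barrier? The forecaster expected the isopropoxy member to have the lower barrier. It reasoned that the oxygen lone pair on C8 would conjugate with the double bond and concentrate electron density on C3. That end should then reach more readily for C9, and the same oxygen should ease the approach of N6 to C8. The forecaster reasoned that the oxygens of the dimethoxymethyl group, one carbon removed, would pull electron density inductively and give C8 no such help. It also guessed a size for the gap.

The setting, unless another is named: electronic energy, ωB97M-V/def2-TZVP//B3LYP-D3(BJ)/def2-SVP, the gas phase, with a barrier measured from the separated molecules. Each member's transition state is the endo one; the exo paths are not compared here. The blind forecast that the isopropoxy member would have the lower barrier does not hold: the barrier in electronic energy above the separated molecules at ωB97M-V/def2-TZVP//B3LYP-D3(BJ)/def2-SVP in the gas phase for the dimethoxymethyl member, 5.1 kcal/mol, is lower than that for the isopropoxy member, 7.1 kcal/mol. As for the size of the gap, the blind forecast of 5.0 kcal/mol for the gap by which the isopropoxy member would lie below the other, both barriers taken in electronic energy above the separated molecules at ωB97M-V/def2-TZVP//B3LYP-D3(BJ)/def2-SVP in the gas phase, came out 7.0 kcal/mol too large. In the calculation, the barrier in electronic energy above the separated molecules at ωB97M-V/def2-TZVP//B3LYP-D3(BJ)/def2-SVP in the gas phase of the isopropoxy member lies 2.0 kcal/mol above that of the dimethoxymethyl member.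

Now the transition states. Bond orders are Wiberg bond orders in the IAO basis, at B3LYP-D3(BJ)/def2-SVP. The changed group stands on C8, and N6-C8 closes on that atom. The share of its change in bond order that N6-C8 has made at the transition state of the dimethoxymethyl member, 27%, is larger than that at the transition state of the isopropoxy member, 21%.

And C9-C3, the other forming bond, at the methylene end of the dipole? The two members are about the same in the mean share of their change in bond order that the two forming bonds have made and the share of its change in bond order that C9-C3 has made, all at the transition state. At the transition state of the isopropoxy member, N6-C8 is less advanced than C9-C3.

How evenly do the two forming bonds change within each member? The synchronicity at the transition state of the dimethoxymethyl member, 0.78, is larger than that at the transition state of the isopropoxy member, 0.65. For the place of the saddle point along the path, the transition state is early in both members.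

Where does the step end? Both products close the same bicyclic skeleton, with the group from the alkene on C8, now bonded to N6. The reaction energy in electronic energy between the separate, relaxed molecules of the two sides at ωB97M-V/def2-TZVP//B3LYP-D3(BJ)/def2-SVP in the gas phase for the isopropoxy member, -46.8 kcal/mol, is higher than that for the dimethoxymethyl member, -49.0 kcal/mol.

What of the two barriers at the level that supplied the geometries? The barrier in electronic energy above the separated molecules at B3LYP-D3(BJ)/def2-SVP in the gas phase for the isopropoxy member, 1.1 kcal/mol, is higher than that for the dimethoxymethyl member, -1.3 kcal/mol.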